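`CC(C)O/[CH:5]=[CH:4]\[CH2:2][O:7][C:3]#[N:9]>>CC(C)O[C@@H:5]([CH:4]=[CH2:2])[N:9]=[C:3]=[O:7]`
`N#Cc1cccc(/[CH:5]=[CH:4]\[CH2:2][O:7][C:3]#[N:9])c1>>N#Cc1cccc([C@H:5]([N:9]=[C:3]=[O:7])[CH:4]=[CH2:2])c1`

As drawn, from left to right, either reaction is a [3,3]-sigmatropic rearrangement of an allylic cyanate or thiocyanate to an isocyanate or isothiocyanate.

One thing differs between the two drawings: the group on C5, an atom that gains a bond in the rearrangement. The isopropoxy member has an isopropyl group joined through oxygen to C5. The 3-cyanophenyl member has a benzene ring joined directly to C5, with a cyano group at the meta position of the ring; that cyano group stays as drawn on both sides of the reaction. Everything else is shared. Each reactant is an allylic cyanate: C5 is double-bonded to C4, C4 is joined to the methylene carbon C2, C2 carries O7, O7 is joined to C3, and C3 is triple-bonded to N9. These six atoms are the reacting atoms, and at the transition state they form a ring of six atoms. In both reactions N9-C5 forms and O7-C2 breaks. In the same step C4-C5 drops to a single bond, C2-C4 rises to a double bond, C3-O7 rises to a double bond, and the triple bond N9-C3 ends as a double bond. Each product is an allylic isocyanate: C5 carries hydrogen, the varied group, N9 and a vinyl group made of C4 and C2, and it is a stereocentre as drawn.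

Both members' barriers are counted from the reactant at its lowest located minimum; both kinds of energy rest on the geometries computed at B3LYP-D3(BJ)/def2-SVP, and the harmonic frequencies are computed there too; every barrier below is computed at B3LYP-D3(BJ)/def2-SVP in the gas phase; two barriers that lie 1.0 kcal/mol or less apart count as too close to call; a zero-point-corrected energy holds the electronic energy and the zero-point energy of the harmonic vibrations.

In electronic energy, the isopropoxy member has a barrier of 9.3 kcal/mol and the 3-cyanophenyl member one of 14.9 kcal/mol; between the two lies a gap of 5.6 kcal/mol, the isopropoxy member being the lower.

In the zero-point-corrected energy the barrier is 8.1 kcal/mol for the isopropoxy member and 13.4 kcal/mol for the 3-cyanophenyl member: the two lie 5.3 kcal/mol apart, and the isopropoxy member has the lower barrier.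

From electronic energy to the zero-point-corrected energy the isopropoxy member's barrier moves by -1.2 kcal/mol and the 3-cyanophenyl member's by -1.5 kcal/mol; the 3-cyanophenyl member's barrier less the isopropoxy member's makes a gap of +5.6 kcal/mol before the change and of +5.3 kcal/mol after, a move of 0.3 kcal/mol.

For the 206 pairs counted in this class, which 148 reactions make up, a gap moves by 0.2 kcal/mol in the median where a barrier moves by 1.1 kcal/mol (sizes alone), and by 0.3 kcal/mol or less in eight pairs of ten; 141 of the pairs have a gap that is called in electronic energy: in the zero-point-corrected energy the order is kept in 138 of these, turned round in none and too close to call in 3; this pair is among those counted.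

Where a further pair of the class comes in, the gap in the zero-point-corrected energy is usually found within 0.3 kcal/mol of the gap in electronic energy; the barriers themselves move at least twice as far: 1.1 kcal/mol in the median against 0.2 kcal/mol; these numbers leave aside how near the harmonic treatment comes to the truth.

Worked on this pair: a move of 0.3 kcal/mol, within the 0.3 kcal/mol that eight of ten keep; the order of the two holds, with the isopropoxy member the lower in electronic energy as in the zero-point-corrected energy.

How often such an estimate holds was counted on some computed cases of the class; for further cases it may hold less often.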